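`O=C1CC[N+:6](=[CH2:2])[N-:8]1.CC[C:7]#[C:3]C`

What does the calculation find when the ethyl group on C7 of this alkyne is replaced by a trifluoromethyl group?

Let us begin with the drawing, `O=C1CC[N+:6](=[CH2:2])[N-:8]1.CC[C:7]#[C:3]C>>CC[C:7]1=[C:3](C)[N:8]2C(=O)CC[N:6]2[CH2:2]1`. On the dipole, C2 is the methylene end, double-bonded to N6, and N8 is the ring nitrogen with the negative formal charge. N8 is bonded to N6 and to the carbonyl carbon of the ring. On the alkyne, C7 carries the ethyl group and C3 carries a methyl group. Two new bonds form, C2-C7 and N8-C3. C2-N6 drops to a single bond, and C7-C3, a triple bond in the alkyne, is a double bond in the product.

The trifluoromethyl member keeps that dipole and takes `C[C:3]#[C:7]C(F)(F)F` as its alkyne. The methyl group stays on C3, and the trifluoromethyl group stands on C7. The one change sits directly on an atom that gains a bond.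

The forecaster reasoned that the dipole would act as the electron-rich partner and donate into the empty orbital of the alkyne. It expected the ethyl group to do nothing helpful for that orbital. It expected the trifluoromethyl group to pull that orbital down sharply and, probably mistakenly, to make C7 the electrophilic end of the triple bond, a role that such a group usually gives to the far carbon, here C3. From its premise about C7, the forecaster reasoned that C2 would attack exactly that carbon, and that the pull would act directly at the site of the new C2-C7 bond. The forecaster expected the trifluoromethyl member to have the lower barrier, and it guessed a definite size for the gap.

Here the level is ωB97M-V/def2-TZVP//B3LYP-D3(BJ)/def2-SVP in the gas phase, energies are told in electronic energy and a barrier is measured from the separated molecules, save where something else is named. The blind forecast that the trifluoromethyl member would have the lower barrier holds: the barrier in electronic energy above the separated molecules at ωB97M-V/def2-TZVP//B3LYP-D3(BJ)/def2-SVP in the gas phase for the trifluoromethyl member, 4.3 kcal/mol, is lower than that for the ethyl member, 10.9 kcal/mol. As for the gap, the barrier in electronic energy above the separated molecules at ωB97M-V/def2-TZVP//B3LYP-D3(BJ)/def2-SVP in the gas phase of the trifluoromethyl member lies 6.6 kcal/mol below that of the ethyl member. The blind forecast of 4.0 kcal/mol for the gap by which the trifluoromethyl member would lie below the other, both barriers taken in electronic energy above the separated molecules at ωB97M-V/def2-TZVP//B3LYP-D3(BJ)/def2-SVP in the gas phase, came out 2.6 kcal/mol too small.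

For a second reading of the two barriers, the barrier in electronic energy above the separated molecules at B3LYP-D3(BJ)/def2-SVP in the gas phase for the trifluoromethyl member, -0.5 kcal/mol, is lower than that for the ethyl member, 6.1 kcal/mol. The step ends in `CCC1=C(C)N2C(=O)CCN2C1` for the ethyl member and in `CC1=C(C(F)(F)F)CN2CCC(=O)N12` for the trifluoromethyl member. Across the step, the reaction energy in electronic energy between the separate, relaxed molecules of the two sides at ωB97M-V/def2-TZVP//B3LYP-D3(BJ)/def2-SVP in the gas phase for the ethyl member, -58.1 kcal/mol, is higher than that for the trifluoromethyl member, -64.0 kcal/mol.

Now let us go inside each transition state. By bond order is meant the Wiberg bond order in the IAO basis, by charge the IAO charge, at B3LYP-D3(BJ)/def2-SVP. The transition state is early in both members. The group stands on C7. The bond to ask about next is C2-C7, and then N8-C3, along with the atoms C2 and N8 that these bonds join to the alkyne. The two members are about the same in the share of its change in bond order that C2-C7 has made, the share of its change in bond order that N8-C3 has made, the charge on C2 and the charge on N8, all at the transition state.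

That leaves the two alkyne carbons. On C7, the charge on C7 at the transition state of the ethyl member, -0.11 e, is more positive than that at the transition state of the trifluoromethyl member, -0.19 e. On C3, the charge on C3 at the transition state of the trifluoromethyl member, 0.07 e, is more positive than that at the transition state of the ethyl member, 0.00 e.

Which of these charges goes with the barrier in this pair?

In this pair the lower barrier in electronic energy above the separated molecules at ωB97M-V/def2-TZVP//B3LYP-D3(BJ)/def2-SVP in the gas phase goes with the more positive charge on C3 at the transition state.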